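In `N#C[C:9]1(C#N)[CH2:8][N:2]1c1ccc(Br)cc1>>N#C[C-:9](C#N)[N+:2](c1ccc(Br)cc1)=[CH2:8]`, the bond that has to break is C9-C8, and no pair of atoms that stands apart in the reactant becomes bonded. The reactant is a neutral molecule built on a three-membered ring of one nitrogen and two carbons, with no formal charge on any atom. Within that ring, N2 is joined to both carbons and C8 is joined to C9. C8 is a methylene carbon and carries two hydrogens. C9 carries two cyano groups and no hydrogen, the pair sitting on the same ring carbon. N2 carries a phenyl ring with a bromine atom para to the nitrogen, and it has no hydrogen either. When C9-C8 breaks, the three-membered ring opens, and an open chain remains with N2 as its middle atom. In the same step N2-C8 rises to a double bond, and C8 becomes the terminal methylene end of that double bond. N2 now bears a formal positive charge and C9, its neighbour, a formal negative charge. This reaction's class has a card (the numbers of one class's reactions, counted together), which rests on 49 reactions of our own computing; each is, as drawn, a ring opening of an aziridine to an azomethine ylide; these reactions all start from an aziridine-2,2-dicarbonitrile with an aryl or hetaryl group on nitrogen. At ωB97M-V/def2-TZVP//B3LYP-D3(BJ)/def2-SVP in the gas phase, all energies are electronic; a barrier counts from the minimum at the reactant end of the path. The card's barriers have a median of 32.6 kcal/mol; eight of ten lie between 32.1 kcal/mol and 33.5 kcal/mol. As an estimate for a member left out, the median of the others has a mean absolute error of 0.6 kcal/mol; for 98% of the members it lies within two kcal/mol. For this reaction the estimate, the median of the other members, is 32.6 kcal/mol. For this reaction the calculation gives a barrier of 32.6 kcal/mol. Held against the range that eight in ten of the card's barriers fill, this barrier lies inside it. The estimate came out exactly right, to the tenth; the card's mean error is 0.6 kcal/mol. At the saddle point, C9-C8: between 2.00 Å and 2.02 Å in eight of ten of the card's reactions, 2.01 Å by the card's estimate, 2.01 Å in the calculation.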